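`[CH3:5][OH:9].C[C:1](COC(F)(F)F)=[O:8]`

We start with what sits on the reacting atoms. C1 is the carbonyl carbon of `C[C:1](=[O:8])COC(F)(F)F`, and it holds O8, a methyl group and a methylene that leads through an ether oxygen to the trifluoromethyl group. C5 is the carbon of `[CH3:5][OH:9]`, and it holds O9 with its hydrogen H9, plus three hydrogens, among them H5. Drawn in full, our step is `[CH3:5][OH:9].C[C:1](COC(F)(F)F)=[O:8]>>[CH2:5]=[O:9].C[C@H:1](COC(F)(F)F)[OH:8]`. The step drawn here, read from left to right, is an uncatalysed transfer of two hydrogens from an alcohol to a carbonyl group. H5 goes from C5 to C1: H5-C5 breaks and H5-C1 forms. H9 goes from O9 to O8: O9-H9 breaks and H9-O8 forms. As drawn, C5-O9 rises to a double bond and C1-O8 drops to a single bond.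

From the structures one would expect a slow step. The forecaster reasoned that two hydrogens would have to stretch at once with no metal or acid to polarise the carbonyl. It thought the carbonyl carbon would have to pyramidalise and the alcohol carbon would have to flatten. The group on C1 was expected to make that carbon a better acceptor of hydride. The forecaster reasoned that turning the alcohol into formaldehyde would cost more than the ketone would return on taking up the two hydrogens. It reasoned that the two alkyl groups on the ketone carbonyl would stabilise it. The step should then end uphill.

Before any number goes on the board, we fix the terms: unless something else is named, an energy here is an electronic energy at ωB97M-V/def2-TZVP on geometries from B3LYP-D3(BJ)/def2-SVP in the gas phase, and a barrier is counted from the separated molecules. The calculation finds a barrier of 31.5 kcal/mol in electronic energy above the separated molecules at ωB97M-V/def2-TZVP//B3LYP-D3(BJ)/def2-SVP in the gas phase. The blind forecast of 45.0 kcal/mol for the barrier in electronic energy above the separated molecules at ωB97M-V/def2-TZVP//B3LYP-D3(BJ)/def2-SVP in the gas phase was 13.5 kcal/mol too high.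

Where do we start the count? The two partners also form a complex. From there we have a barrier of 38.5 kcal/mol in electronic energy above the complex of the two partners at ωB97M-V/def2-TZVP//B3LYP-D3(BJ)/def2-SVP in the gas phase. Counted from the complex of the two partners the barrier in electronic energy at B3LYP-D3(BJ)/def2-SVP in the gas phase is 11.0 kcal/mol higher than counted from the separated molecules. The depth of the complex is no sharp number here: in a double-zeta basis close partners borrow each other's basis functions, and that lowers both the complex and the transition state by a few kcal/mol against the separated molecules.

Now we hold the structures still and change the method. Keeping the structures of the saddle point and of the minima on both sides as B3LYP-D3(BJ)/def2-SVP gave them, the barrier in electronic energy above the separated molecules in the gas phase is 22.5 kcal/mol at B3LYP-D3(BJ)/def2-SVP, 30.3 kcal/mol at B3LYP/6-31G(d), 30.8 kcal/mol at ωB97X-D/6-311+G(d,p) and 31.5 kcal/mol at ωB97M-V/def2-TZVP. We can measure these moves one at a time. Going from B3LYP-D3(BJ)/def2-SVP to B3LYP/6-31G(d)//B3LYP-D3(BJ)/def2-SVP, in electronic energy in the gas phase, raises the barrier, counted from the separated molecules, by 7.8 kcal/mol. Next along the row, going from B3LYP-D3(BJ)/def2-SVP to ωB97X-D/6-311+G(d,p)//B3LYP-D3(BJ)/def2-SVP, in electronic energy in the gas phase, raises the barrier, counted from the separated molecules, by 8.3 kcal/mol.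

Last we surround the molecules with a continuum, two models for each of two solvents. Going from the gas phase to a conductor-like polarizable continuum model of acetonitrile at B3LYP-D3(BJ)/def2-SVP, in electronic energy, raises the barrier, counted from the separated molecules, by 2.6 kcal/mol. With the second model, going from the gas phase to the SMD (solvation model based on density) continuum model of acetonitrile at B3LYP-D3(BJ)/def2-SVP, in electronic energy, raises the barrier, counted from the separated molecules, by 1.8 kcal/mol. Turning to the other solvent, going from the gas phase to a conductor-like polarizable continuum model of toluene at B3LYP-D3(BJ)/def2-SVP, in electronic energy, raises the barrier, counted from the separated molecules, by 1.5 kcal/mol. And with its second model, going from the gas phase to the SMD (solvation model based on density) continuum model of toluene at B3LYP-D3(BJ)/def2-SVP, in electronic energy, raises the barrier, counted from the separated molecules, by 1.1 kcal/mol.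

Where does the step lead? The step carries a 5.1 kcal/mol reaction energy in electronic energy between the separate, relaxed molecules of the two sides at ωB97M-V/def2-TZVP//B3LYP-D3(BJ)/def2-SVP in the gas phase. The blind forecast of 8.0 kcal/mol for the reaction energy in electronic energy between the separate, relaxed molecules of the two sides at ωB97M-V/def2-TZVP//B3LYP-D3(BJ)/def2-SVP in the gas phase was 2.9 kcal/mol too high. The path shows a 6.9 kcal/mol reaction energy in electronic energy between the minima at the two ends of the path at ωB97M-V/def2-TZVP//B3LYP-D3(BJ)/def2-SVP in the gas phase. We also have a 7.8 kcal/mol reaction energy in electronic energy between the minima at the two ends of the path at B3LYP-D3(BJ)/def2-SVP in the gas phase.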